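`Clc1ccc([CH:2]=[N+:6]=[N-:4])cc1.CC[C:5]#[CH:3]`

Start with what sits on the reacting atoms. The diazo compound `[N-:4]=[N+:6]=[CH:2]c1ccc(Cl)cc1` has a chlorophenyl ring and one hydrogen on its carbon C2, and its chain runs from C2 through N6 to the end nitrogen N4. The alkyne partner is terminal: C3 carries a hydrogen and nothing else, and C5 carries the group that we get to change. With ethyl on C5, the alkyne is `C#CCC` and the whole step is drawn as `Clc1ccc([CH:2]=[N+:6]=[N-:4])cc1.CC[C:5]#[CH:3]>>CC[C:5]1=[CH:3][N:4]=[N:6][C@H:2]1c1ccc(Cl)cc1`.

Two bonds form, C2-C5 and N4-C3, while C2-N6 drops to a single bond and C3-C5 drops from a triple to a double bond. The product holds a ring of five atoms: C2, C5, C3, N4 and N6. At the transition state the reacting atoms form a ring of five as well.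

The other three members swap ethyl for methyl in `[CH:3]#[C:5]C`, methoxymethyl in `[CH:3]#[C:5]COC` and cyclopropyl in `[CH:3]#[C:5]C1CC1`. The change sits directly on C5, the carbon that bonds to C2, and C3 keeps its hydrogen in all four. Ethyl and methyl are plain carbon and hydrogen. Methoxymethyl puts an oxygen one carbon away from C5, and cyclopropyl ties C5 to a three-membered ring.

The forecaster reasoned that the diazo compound would supply the electrons, and that the barrier would fall as the alkyne became a better acceptor. It reasoned that the barrier would rise if the group on C5 pushed density into the triple bond or got in the way of C2. The forecaster expected the lowest barrier for methoxymethyl, whose oxygen should pull density out of the triple bond. Methyl should come next as a weak donor and the smallest alkyl group. Ethyl should sit slightly above methyl, with a little more donation and an extra carbon near C5. The forecaster expected the highest barrier for cyclopropyl, whose ring should conjugate with the triple bond and put two carbons close to where C2 arrives.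

Before any energy, one convention: unless the sentence names something else, read every energy as electronic energy at ωB97M-V/def2-TZVP on geometries from B3LYP-D3(BJ)/def2-SVP in the gas phase and every barrier as measured from the separated molecules. Now the barriers. The blind forecast that the barriers would rise in the order the methoxymethyl member, the methyl member, the ethyl member and the cyclopropyl member holds as far as the calculation tells them apart: in rising order of the barrier in electronic energy above the separated molecules at ωB97M-V/def2-TZVP//B3LYP-D3(BJ)/def2-SVP in the gas phase: the methoxymethyl member, 13.0 kcal/mol; the cyclopropyl member, 17.1 kcal/mol, and the ethyl member, 17.1 kcal/mol, and the methyl member, 18.0 kcal/mol, about the same. The calculation gives a range of 5.0 kcal/mol between the lowest and the highest value of the barrier in electronic energy above the separated molecules at ωB97M-V/def2-TZVP//B3LYP-D3(BJ)/def2-SVP in the gas phase in the series. Beside it stands a range of 5.9 kcal/mol between the lowest and the highest value of the barrier in electronic energy above the separated molecules at B3LYP-D3(BJ)/def2-SVP in the gas phase in the series.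

What else changes from member to member? Take the reaction energy. In rising order of the reaction energy in electronic energy between the separate, relaxed molecules of the two sides at ωB97M-V/def2-TZVP//B3LYP-D3(BJ)/def2-SVP in the gas phase: the methoxymethyl member, -54.8 kcal/mol; the cyclopropyl member, -53.0 kcal/mol, and the ethyl member, -53.0 kcal/mol, and the methyl member, -52.3 kcal/mol, about the same.

Next come the atoms themselves. Bond orders are Wiberg bond orders in the IAO basis and charges are IAO charges, at B3LYP-D3(BJ)/def2-SVP. Now the carbon that bears the group. In rising order of the charge on C5 at the transition state: the methoxymethyl member, -0.08 e; the cyclopropyl member, -0.05 e, and the ethyl member, -0.05 e, and the methyl member, -0.04 e, about the same.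

As for the place on the path, the transition state is early in all four members. How far have the new bonds come? C2-C5 has covered 29% of the way to its product bond order at the transition state of the methoxymethyl member, and N4-C3 has covered 25% of the way to its product bond order. C2-C5 and N4-C3 are about equally far along at the transition state of the methoxymethyl member. Turning to methyl, C2-C5 has covered 29% of the way to its product bond order at the transition state of the methyl member, and N4-C3 has covered 27% of the way to its product bond order.

Last, the gap that the closing nitrogen still has to bridge. The optimised structures have N4-C3 at 2.26 Å at the transition state of the methoxymethyl member and N4-C3 at 2.23 Å at the transition state of the methyl member. The other two have N4-C3 at 2.24 Å at the transition state of the ethyl member and N4-C3 at 2.22 Å at the transition state of the cyclopropyl member.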